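The forecaster in this case had the drawn structures, the list of bonds that change, the level and the medium. What it could not see was any number from the calculation. The reaction it was given is `[Br:6][CH2:4]CCC[N:9](Cc1ccc(cc1)C(F)(F)F)[C@@H](C)CC(c1ccc(o1)C)(C)C>>FC(F)(c1ccc(C[N+:9]2([C@H](CC(c3oc(cc3)C)(C)C)C)CCC[CH2:4]2)cc1)F.[Br-:6]`. As drawn, the step is a ring closure in which an amine displaces bromide from its own chain. In the reactant, N9 carries a benzyl group with a trifluoromethyl substituent, a branched alkyl group bearing a furan ring, and a chain of methylene groups ending in C4, which bears Br6. The product holds a five-membered ring with a formal positive charge on its nitrogen, and bromide is a separate anion. N9-C4 forms and C4-Br6 breaks.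

The forecaster reasoned that in the gas phase only the mutual attraction of the developing charges would stabilise them. It expected a late and strongly polarised transition state for that reason. The forecaster thought the departing bromide would stay as a tight ion pair, which would keep the cost below that of full separation. It thought the tether would help, since little entropy should be lost in bringing the chain round. The forecaster expected the ring closure to bend the angle at C4 somewhat, at some energetic cost. The forecaster judged that the branched group and the trifluoromethyl-bearing benzyl group would each lower the nucleophilicity of the nitrogen modestly and raise the barrier a little. It reasoned that bromide would be a good leaving group and would pull the barrier down. The forecaster weighed these effects against one another to arrive at a barrier. At the saddle point it expected C4-Br6 to be stretched well beyond its normal length. N9-C4 should be fairly advanced there, yet longer than a finished ammonium bond.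

Both geometries and energies come from a neural network potential named OrbMol v2. Numbers mean gas-phase free energy (low modes treated after Grimme, at 298 K and 1 atm), counted from the starting minimum. The ring closure comes out with a barrier of 25.9 kcal/mol. The blind forecast of 25.0 kcal/mol for the barrier lay 0.9 kcal/mol too low. The energies of the two sides stand apart by a reaction energy of 2.1 kcal/mol from start to end of the path, with the products together as an ion pair. One starting conformer underlies the barrier.

Now the geometry of the saddle point. GFN2-xTB yielded the Wiberg bond orders. The computed saddle point has a bond order of 0.35 for N9-C4 at the saddle beside a bond order of 0.52 for C4-Br6. For the bond being broken, the optimised structures show C4-Br6 of length 1.95 Å at the path's start and C4-Br6 measuring 2.53 Å at the transition state. The guess of 2.58 Å for C4-Br6 came out 0.05 Å too long. For the bond being made, the structures show an N9-C4 distance of 1.51 Å at the path's product end and N9-C4 measuring 2.01 Å in the transition structure. The guess of 2.05 Å for N9-C4 lay 0.04 Å too long. The potential was trained to match ωB97M-V/def2-TZVPD. The uphill reaction energy belongs to the gas phase. A polar solvent stabilises the ammonium and bromide ions, and there such a ring closure runs downhill.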